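The bonds to be made, read from `FC(F)(F)[C:5]#[N+:3][O-:8].N#CC/[N:1]=[CH:4]/c1ccccc1>>N#CC[N:1]1[C:5](C(F)(F)F)=[N:3][O:8][C@@H:4]1c1ccccc1`, are C5-N1 and O8-C4. The step drawn here, read from left to right, is a 1,3-dipolar cycloaddition of a nitrile oxide to an imine.

The molecule on the left, the nitrile oxide, is a short chain. C5 carries a trifluoromethyl group and is joined by a triple bond to N3, and N3 is joined by a single bond to O8. N3 is drawn with a formal positive charge and O8 with a formal negative charge.

The second molecule is the imine, with its double bond between N1 and C4. N1 carries a methylene group, and that methylene carries a cyano group. C4 carries a phenyl ring and one hydrogen.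

The labels pair the two molecules end to end. C5, the carbon of the nitrile oxide, is joined to N1, the nitrogen of the imine. O8, the oxygen end, is joined to C4, the imine carbon.

Nothing is broken outright in this drawing. What gives way is multiple bonding: C5-N3 drops from a triple to a double bond, and N1-C4 drops to a single bond.

The product is a neutral five-membered ring, closed by the two new bonds, with O8 and N3 neighbours in it. C4 is now a stereocentre carrying O8, N1, the phenyl ring and its hydrogen, and it is drawn as one configuration. The trifluoromethyl group stays on C5, and the methylene with its cyano group stays on N1.

Gas phase, electronic energies, barriers from the separated molecules; the geometries come from B3LYP-D3(BJ)/def2-SVP. From B3LYP-D3(BJ)/def2-SVP to ωB97M-V/def2-TZVP this step's barrier goes from 4.3 kcal/mol to 10.7 kcal/mol: by +6.4 kcal/mol. Over 50 steps of the class, computed alike, that change has a median of +4.3 kcal/mol; its middle eight tenths run from +3.3 kcal/mol to +5.4 kcal/mol: this step lies over the upper end of that span. For a next step of this class computed alike: add the class's median to the barrier at B3LYP-D3(BJ)/def2-SVP and allow for 1.1 kcal/mol: in eight of ten or more of these steps the sum lay that near the barrier at ωB97M-V/def2-TZVP. On this step itself 4.3 kcal/mol with the median added gives 8.6 kcal/mol, 2.1 kcal/mol from the 10.7 kcal/mol at ωB97M-V/def2-TZVP: outside that allowance; without the median added the miss is 6.4 kcal/mol; this step is itself among the 50 steps counted.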